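The forecaster saw the drawing and little else: the two structures, the bonds that change, the level and the medium. It could not see a single number from the calculation, so it had no length, no energy and no bond order to go on. Here is the drawing: `CO[B:9](OC)[CH2:6][C:7](C(C)C)=[O:8]>>CO[B:9](OC)[O:8][C:7](C(C)C)=[CH2:6]`. The step drawn here, read from left to right, is a 1,3-shift of boron from carbon to oxygen in an alpha-boryl ketone.

Read it the way you would read any scheme. On the left, B9 carries two methoxy groups and sits on the methylene carbon C6. C6 is joined to the ketone carbon C7, which also bears an isopropyl group and the carbonyl oxygen O8. On the right, B9 carries three oxygens, one of them O8, and C6 has become the end of a carbon-carbon double bond. C6 and O8 are both joined to C7, so boron has to travel from one end of that three-atom chain to the other. B9-O8 forms and B9-C6 breaks. C6-C7 rises to a double bond and C7-O8 drops to a single bond. The drawing says none of the things a chemist wants next: how high the climb is, how long the two boron bonds are at the top, and how far the change has gone there.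

The forecaster pictured boron bridging C6 and O8 at the transition state. It reasoned that the empty orbital on boron would let the oxygen lone pair reach boron while the bond to carbon was still partly intact. The forecaster expected the two methoxy groups to dampen that approach by donating into the empty orbital, and it reasoned that this would raise the barrier. The forecaster concluded that the bridge would force both partial bonds to be fairly long and of like length, so the transition state should look central. The forecaster guessed one figure for the barrier and one for each of the two boron distances.

Now the energies. For these, barriers are counted from the reactant at its lowest located minimum; unless something else is named they are given in electronic energy, in the gas phase, at B3LYP-D3(BJ)/def2-SVP. Start with the two ends of the step, where the calculation has a -10.3 kcal/mol reaction energy in electronic energy between the separate, relaxed molecules of the two sides at B3LYP-D3(BJ)/def2-SVP in the gas phase. The climb between them comes out as a 28.9 kcal/mol barrier in electronic energy above the reactant at its lowest located minimum at B3LYP-D3(BJ)/def2-SVP in the gas phase. The blind forecast of 21.0 kcal/mol for the barrier in electronic energy above the reactant at its lowest located minimum at B3LYP-D3(BJ)/def2-SVP in the gas phase was 7.9 kcal/mol too low. The path has a single stage.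

Next, the distances, one bond at a time. The bond to carbon begins with B9-C6 at 1.60 Å at the reactant end of the path. The path then brings B9-C6 at 1.87 Å at the transition state. The forecast of 1.93 Å for B9-C6 was 0.06 Å too long, which counts as a hit. For the bond to oxygen the yardstick is B9-O8 at 1.37 Å at the product end of the path. Back along the path stands B9-O8 at 1.59 Å at the transition state. The forecast of 1.88 Å for B9-O8 was 0.29 Å too long.

Distances are one way to read the structure, and electrons are another. In what comes next, the bond orders are of Wiberg's kind, in the IAO basis and the charges are IAO charges. Boron comes first, where the calculation has 0.50 e on B9 at the reactant end of the path and 0.55 e on B9 at the transition state. The carbon end has -0.46 e on C6 at the reactant end of the path and -0.44 e on C6 at the transition state. The oxygen end has -0.42 e on O8 at the reactant end of the path and -0.41 e on O8 at the transition state.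

The top of the climb carries B9-O8 with a bond order of 0.64 and B9-C6 with a bond order of 0.52. The backbone between C6 and O8 shows C6-C7 with a bond order of 1.32 and C7-O8 with a bond order of 1.32. B9-O8 stands at 59% of its change in bond order, and B9-C6 stands at 44% of its change in bond order. The two forming and breaking bonds have made 52% of their change in bond order on average, with a synchronicity of 0.86 at the transition state.

That leaves the overall look of the top of the climb. The blind forecast that the transition state would be central holds: the saddle point is central.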